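I begin with the ring of atoms in which the bonds change, and I read it off the drawing: `C/[CH:6]=[CH:1]/[CH:5]=[CH2:3].N#Cc1cccc([CH:2]=[O:8])c1>>C[C@@H:6]1[CH:1]=[CH:5][CH2:3][O:8][C@@H:2]1c1cccc(C#N)c1`. At the saddle point the reacting atoms form a ring of six: C6, C1, C5, C3, O8, C2. The shape of this transition state is endo.

As drawn, from left to right, this step is a hetero-Diels-Alder reaction of a diene with a heterodienophile.

Now I go through the atoms. C6 carries the methyl group. C3 is the methylene end of the diene. C2 is the aldehyde carbon, and O8 is its oxygen. The benzene ring on C2 also carries the cyano group, and that group stays as it is. Two bonds form: C6-C2 and C3-O8. C2-O8 drops to a single bond. C6-C1 drops to a single bond, and so does C5-C3. C1-C5 rises to a double bond. That settles the bonds.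

Next I fix the geometry. It comes from B3LYP-D3(BJ)/def2-SVP: the saddle point and the minima on both sides were optimised there, in the gas phase. Every other level is a single point on those geometries. So I have three questions. What does each other level do to the barrier? How high is the barrier at each level? What is the reaction energy at each level?

What follows is electronic energy at B3LYP-D3(BJ)/def2-SVP in the gas phase, with each barrier counted from the separated molecules, wherever nothing else is named.

I take the shifts one level at a time. In the next level only the basis set differs. From B3LYP-D3(BJ)/def2-SVP to B3LYP-D3(BJ)/6-31G(d)//B3LYP-D3(BJ)/def2-SVP the barrier, counted from the separated molecules, moves by 0.5 kcal/mol: the two values count as about the same; both barriers are in electronic energy in the gas phase. Now I keep that basis set and change the functional. From B3LYP-D3(BJ)/def2-SVP to M06-2X/6-31G(d)//B3LYP-D3(BJ)/def2-SVP the barrier, counted from the separated molecules, rises by 1.5 kcal/mol; both barriers are in electronic energy in the gas phase. I keep that functional and change the basis set. From B3LYP-D3(BJ)/def2-SVP to M06-2X/def2-TZVP//B3LYP-D3(BJ)/def2-SVP the barrier, counted from the separated molecules, rises by 4.7 kcal/mol; both barriers are in electronic energy in the gas phase. A third functional comes next, on that same basis set. From B3LYP-D3(BJ)/def2-SVP to ωB97M-V/def2-TZVP//B3LYP-D3(BJ)/def2-SVP the barrier, counted from the separated molecules, rises by 5.4 kcal/mol; both barriers are in electronic energy in the gas phase. A fourth functional remains, on the basis set of the geometry's own level. From B3LYP-D3(BJ)/def2-SVP to ωB97X-D/def2-SVP//B3LYP-D3(BJ)/def2-SVP the barrier, counted from the separated molecules, rises by 3.3 kcal/mol; both barriers are in electronic energy in the gas phase.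

Now I write the barriers down, in that same order, with the geometry's own level in front. The barrier in electronic energy above the separated molecules in the gas phase, always with the saddle point and the minima on both sides as optimised at B3LYP-D3(BJ)/def2-SVP, comes to 18.7 kcal/mol at B3LYP-D3(BJ)/def2-SVP, 18.2 kcal/mol at B3LYP-D3(BJ)/6-31G(d), 20.2 kcal/mol at M06-2X/6-31G(d), 23.4 kcal/mol at M06-2X/def2-TZVP, 24.1 kcal/mol at ωB97M-V/def2-TZVP and 22.0 kcal/mol at ωB97X-D/def2-SVP.

The last question is the reaction energy, from the two reactants to the ring product. I start with a -22.1 kcal/mol reaction energy at B3LYP-D3(BJ)/def2-SVP in the gas phase, in electronic energy, between the separate, relaxed molecules of the two sides. Beside it I write a -21.8 kcal/mol reaction energy at B3LYP-D3(BJ)/6-31G(d)//B3LYP-D3(BJ)/def2-SVP in the gas phase, in electronic energy, between the separate, relaxed molecules of the two sides. Next comes a -29.4 kcal/mol reaction energy at M06-2X/6-31G(d)//B3LYP-D3(BJ)/def2-SVP in the gas phase, in electronic energy, between the separate, relaxed molecules of the two sides. Then I have a -24.4 kcal/mol reaction energy at M06-2X/def2-TZVP//B3LYP-D3(BJ)/def2-SVP in the gas phase, in electronic energy, between the separate, relaxed molecules of the two sides. I note a -24.4 kcal/mol reaction energy at ωB97M-V/def2-TZVP//B3LYP-D3(BJ)/def2-SVP in the gas phase, in electronic energy, between the separate, relaxed molecules of the two sides. I end on a -28.6 kcal/mol reaction energy at ωB97X-D/def2-SVP//B3LYP-D3(BJ)/def2-SVP in the gas phase, in electronic energy, between the separate, relaxed molecules of the two sides.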